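Which groups sit at the reacting atoms of `C[N+:3]([B-:8](F)(F)[CH2:6][CH:9]=[CH2:1])=[CH2:5]>>C[N:3]([B:8](F)F)[CH2:5][CH2:1][CH:9]=[CH2:6]`? In the reactant, N3 carries a methyl group and a formal positive charge, and a double bond joins it to C5, a methylene carbon. B8, bonded to N3, carries two fluorines, a formal negative charge and an allyl group: C6 is its methylene carbon on boron, and C9 and C1 share its double bond.

As drawn, from left to right, this step is a transfer of the allyl group from boron to the imine carbon within the adduct of an allylborane with an imine, over a ring of six, giving an aminoborane.

Which bonds change? C1-C5 forms and C6-B8 breaks. C9-C6 rises to a double bond, while C1-C9 and N3-C5 each drop to a single bond.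

What is new in the product? C5 now bears C1, the double bond lies at the chain's end between C9 and C6, B8 bears only N3 and two fluorines, and neither N3 nor B8 has a formal charge.

Counted from the reactant at its lowest located minimum: electronic energies, gas phase, geometries from B3LYP-D3(BJ)/def2-SVP throughout. This step's numbers are for its boat transition state. From B3LYP-D3(BJ)/def2-SVP to ωB97M-V/def2-TZVP this step's barrier goes from 11.4 kcal/mol to 15.1 kcal/mol: by +3.7 kcal/mol. Computed alike, 192 steps of its class show a median move of +3.8 kcal/mol; the middle eight tenths reach from +2.8 kcal/mol to +4.7 kcal/mol: this step lies inside that span. For a next step computed alike, put the ωB97M-V/def2-TZVP barrier at the B3LYP-D3(BJ)/def2-SVP barrier plus the class's median, allowance 1.0 kcal/mol: eight of ten or more of the steps counted came within the allowance. With no median added, this step's two barriers, 11.4 kcal/mol and 15.1 kcal/mol, are 3.7 kcal/mol apart; the sum with the median is 15.2 kcal/mol, 0.1 kcal/mol the distance left: within the allowance. The 192 steps counted include this step.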